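Start with what the forecaster could see, and what stayed hidden. It had the two drawn structures, the bonds that change, the method and the medium. It had no number at all. You are in the same position for a moment, so look at the structures with me.

The reactant is `C[c:5]1[c:2](N)o[cH:9][c:4]1N`, a five-membered ring with one oxygen. C2 and C9 are the two ring carbons joined to that oxygen. C2 bears an amino group, C9 a hydrogen, C4 a second amino group and C5 the methyl group. The product is `C[C:5]1=[C:4](N)[CH:9]2O[C:2]21N`. What has happened? C2-C9 forms as a new bond across the ring. So the oxygen now sits with C2 and C9 in a ring of three atoms, and C2, C5, C4 and C9 make a ring of four atoms joined to it along the new bond. In the drawing the double bond now lies between C4 and C5.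

How did the forecaster reason from this? It reasoned that the ring would give up its special stability as a planar conjugated ring. The forecaster thought that two small fused rings would be costly to build as well. The product should therefore lie high above the reactant, and the transition state was expected to look like the product. The forecaster judged that the amino groups and the methyl group could help only slightly, so the barrier should stay very high. For the geometry, the forecaster argued that a product-like transition state would place C2 and C9 closer to their final separation than to their starting one.

Now the calculation. Begin with geometry. It gives a C2-C9 distance of 1.83 Å at the transition state, and then a C2-C9 distance of 1.47 Å at the product end of the path. The motion through the saddle point carries a single imaginary frequency of 532i cm-1, and the path has a single stage.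

How far along is the new bond? A word on definitions before you read on: the charges are IAO charges and the bond orders are of Wiberg's kind, in the IAO basis, at B3LYP-D3(BJ)/def2-SVP. The calculation finds C2-C9 with a bond order of 0.49 at the transition state, and C2-C9 has made 48% of its change in bond order. Around the four-membered ring it finds C2-C5 with a bond order of 0.97, C4-C5 with a bond order of 1.57 and C4-C9 with a bond order of 1.00.

What do the two bonding carbons carry? The calculation puts C2 with a charge of 0.28 e at the reactant end of the path and C9 with a charge of -0.10 e. At the saddle point it gives C2 with a charge of 0.41 e at the transition state and C9 with a charge of -0.25 e.

Only now do you need energies, and the convention comes with them: energies are given in electronic energy at ωB97M-V/def2-TZVP//B3LYP-D3(BJ)/def2-SVP in the gas phase, unless something else is named, and a barrier is counted from the minimum at the reactant end of the path. The calculation gives a barrier of 76.0 kcal/mol in electronic energy above the minimum at the reactant end of the path at ωB97M-V/def2-TZVP//B3LYP-D3(BJ)/def2-SVP in the gas phase. For the whole step it gives a reaction energy of 57.0 kcal/mol in electronic energy between the minima at the two ends of the path at ωB97M-V/def2-TZVP//B3LYP-D3(BJ)/def2-SVP in the gas phase.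

Take the guesses one at a time. On the distance across the ring: the blind forecast of 1.85 Å for C2-C9 at the transition state came out 0.02 Å too long, which counts as a hit. On the look of the saddle point: the blind forecast that the transition state would be late does not hold: the transition state is central. On the height of the climb: the blind forecast of 57.0 kcal/mol for the barrier in electronic energy above the minimum at the reactant end of the path at ωB97M-V/def2-TZVP//B3LYP-D3(BJ)/def2-SVP in the gas phase came out 19.0 kcal/mol too low.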